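One group is changed. In `CN(C#N)c1ccccc1` the nitrogen that carries the cyano group also bears a methyl group and a phenyl group; in `CCN(C)C#N` an ethyl group stands where the phenyl group stood. The other molecule, `C=CC#[N+][O-]`, is identical in both reactions. The phenyl member, with its reacting atoms labelled, is drawn as `C=C[C:7]#[N+:1][O-:4].CN(c1ccccc1)[C:3]#[N:5]>>C=C[c:7]1[n:1][o:4][c:3](N(C)c2ccccc2)[n:5]1`. Reading the drawing, C7-N5 forms and O4-C3 forms, and the product carries a ring of five atoms: C7, N1, O4, C3 and N5.

Where does the changed group sit? It stands on the amino nitrogen, and that nitrogen is bonded to C3. The group therefore sits next to a reacting atom, on no reacting atom itself. What has to be known before anything is claimed? Does this exchange touch the barrier at all? If it does, can a trace be found at O4-C3, at C7-N5, or at neither? And does the end of the step differ as well?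

Energies need a convention: energies are given in electronic energy at ωB97M-V/def2-TZVP//B3LYP-D3(BJ)/def2-SVP in the gas phase, unless something else is named, and a barrier is counted from the separated molecules. Going from the ethyl member to the phenyl member raises the barrier in electronic energy above the separated molecules at ωB97M-V/def2-TZVP//B3LYP-D3(BJ)/def2-SVP in the gas phase by 1.1 kcal/mol, from 10.5 kcal/mol to 11.6 kcal/mol.

A barrier alone leaves the structure of the saddle point open, so the geometry has to be examined, one bond at a time. The amino nitrogen stands on C3. The bond to examine next is O4-C3. How long is it in each member? O4-C3 at the transition state of the ethyl member, 2.43 Å, is longer than that bond at the transition state of the phenyl member, 2.38 Å.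

That leaves C7-N5, and how far the forming bonds have come. A word on the measure: the bond orders are of Wiberg's kind, in the IAO basis, at B3LYP-D3(BJ)/def2-SVP. In the calculation, the two members are about the same in the C7-N5 distance and the mean share of their change in bond order that the two forming bonds have made, all at the transition state.

How evenly do the two new bonds develop? The phenyl member has a synchronicity of 0.75 at the transition state of the phenyl member, and the ethyl member has a synchronicity of 0.70 at the transition state of the ethyl member. Where along the path do these saddle points stand? The transition state is early in both members.

And where does the step end? The reaction energy in electronic energy between the separate, relaxed molecules of the two sides at ωB97M-V/def2-TZVP//B3LYP-D3(BJ)/def2-SVP in the gas phase for the phenyl member, -66.2 kcal/mol, is higher than that for the ethyl member, -69.9 kcal/mol.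

One check remains: how does the barrier look at the level used for the geometries? There, the barrier in electronic energy above the separated molecules at B3LYP-D3(BJ)/def2-SVP in the gas phase for the phenyl member, 7.4 kcal/mol, is higher than that for the ethyl member, 6.0 kcal/mol.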